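`C[C:9]1=[CH:6][CH:5]=[C:8](c2cc(F)cc(F)c2)[CH2:2][S:1](=O)(=O)[CH2:10]1`

I start at the sulfur. S1 carries two oxygens and sits between two methylene carbons, C2 and C10. C2 is attached to C8, and C8 bears the difluorophenyl ring. C10 is attached to C9, and C9 bears a methyl group. The ring has seven atoms. Now the whole reaction as drawn: `C[C:9]1=[CH:6][CH:5]=[C:8](c2cc(F)cc(F)c2)[CH2:2][S:1](=O)(=O)[CH2:10]1>>C[C:9](/[CH:6]=[CH:5]\[C:8](c1cc(F)cc(F)c1)=[CH2:2])=[CH2:10].O=[S:1]=O`. The step drawn here, read from left to right, is a cheletropic loss of sulfur dioxide from a 2,7-dihydrothiepine 1,1-dioxide to a hexa-1,3,5-triene whose middle double bond is cis along the chain. Two bonds break, C2-S1 and C10-S1. Each of C2-C8, C5-C6 and C9-C10 rises to a double bond. Each of C8-C5 and C6-C9 drops to a single bond. That much I can commit to from the drawing.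

Next I set out what a forecaster made of these structures. The forecaster reasoned that the aryl ring on C8 would take up the developing methylene end at C2, so C2-S1 should lengthen ahead of C10-S1. It reasoned that the methyl group on C9 would offer only weak help to C10, so C10-S1 should lag. The forecaster expected a single passage in one stage, since a zwitterion or diradical would be poorly stabilized. The forecaster reasoned that two strong bonds to sulfur would break at once, and that the triene would gain conjugation. It guessed a figure for the barrier on those terms. The forecaster expected a central transition state, with the bonds already long at the saddle.

Now I walk the path. Energies are given in electronic energy at B3LYP-D3(BJ)/def2-SVP in the gas phase, unless something else is named, and a barrier is counted from the minimum at the reactant end of the path. The charges are IAO charges and the bond orders are of Wiberg's kind, in the IAO basis. I look at S1 and its two carbons, C2 and C10. 1% into the stretch of the path in which the bonds change, the electronic energy at B3LYP-D3(BJ)/def2-SVP in the gas phase stands at 5.3 kcal/mol above the minimum at the reactant end of the path; C2-S1 is 1.96 Å long (bond order 0.65), C10-S1 is 1.83 Å long (0.72).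

Where does the transition state lie? The transition state lies at 51% of the stretch of the path in which the bonds change. On the character of that saddle point, the blind forecast that the transition state would be central holds: judged by how far the bond changes have come at the transition state, 60% on average (under 40% early, over 60% late), the transition state is central; the per cent of the stretch says where it lies on the way, which is another measure.

Which bond to S1 moves sooner? The blind forecast that C2-S1 would change before C10-S1 along the path holds: along the path C2-S1 changes before C10-S1. C2-S1 reaches half of its change at 35% of the stretch of the path in which the bonds change, while C10-S1 reaches half of its change at 53% of that stretch. At the saddle point itself, C2-S1 is further along than C10-S1 at the transition state. For the course as a whole, the blind forecast that the path would run in one stage holds: along the path the bonds change in one stage.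

How high is the saddle point? The calculation gives a barrier of 36.7 kcal/mol in electronic energy above the minimum at the reactant end of the path at ωB97M-V/def2-TZVP//B3LYP-D3(BJ)/def2-SVP in the gas phase. The path itself has a barrier of 20.2 kcal/mol in electronic energy above the minimum at the reactant end of the path at B3LYP-D3(BJ)/def2-SVP in the gas phase. The blind forecast of 30.0 kcal/mol for the barrier in electronic energy above the minimum at the reactant end of the path at B3LYP-D3(BJ)/def2-SVP in the gas phase came out 9.8 kcal/mol too high.

I go on with the same two bonds. I look at C2-S1 and C10-S1 once more. 76% into the stretch of the path in which the bonds change, the electronic energy at B3LYP-D3(BJ)/def2-SVP in the gas phase stands at 16.8 kcal/mol above the minimum at the reactant end of the path; C2-S1 is 2.75 Å long (bond order 0.06), C10-S1 is 2.48 Å long (0.17). At 76% of that stretch the path is not yet at its end: the energy there lies 6.1 kcal/mol above the minimum at the product end of the path. The step carries a reaction energy of 10.7 kcal/mol in electronic energy between the minima at the two ends of the path at B3LYP-D3(BJ)/def2-SVP in the gas phase. This step's reaction energy is better taken from ωB97M-V/def2-TZVP, which on the same geometries gives +20.4 kcal/mol.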